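Let us read the groups off the board: `COC[CH2:6][OH:9].C/[N:8]=[CH:4]/c1ccco1>>COC[CH:6]=[O:9].C[NH:8][CH2:4]c1ccco1`. On the left partner, C6 carries the hydroxyl oxygen O9 and the hydrogen H6, and next to C6 stands a methylene bearing a methoxy group. O9 in turn carries H9. On the right partner, C4 is joined by a double bond to N8; a furan ring sits on C4 and a methyl group on N8. Four drawn bonds change: H6-C6 and O9-H9 break, while H6-C4 and H9-N8 form. In the same step C6-O9 rises to a double bond and C4-N8 drops to a single bond.

As drawn, from left to right, this step is an uncatalysed transfer of two hydrogens from an alcohol to an imine.

From the structures the forecaster pictured H9 and H6 in flight at once through a single transition state. One continuous stage with no intermediate was expected. The forecaster expected N8 to pull H9 toward itself, and it expected O9 to push H6 onto C4 as H9 moved. So O9-H9 should change ahead of H6-C4. The forecaster reasoned that a near thermoneutral step should place the transition state roughly midway. The forecaster guessed the height of the barrier from the missing catalyst.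

Now we walk the path, and we settle our terms for it. What follows is electronic energy at B3LYP-D3(BJ)/def2-SVP in the gas phase, with each barrier counted from the complex of the two partners, wherever nothing else is named. Bond orders are Wiberg bond orders in the IAO basis.

Our eyes go to H6-C4 and H9-N8, the two bonds that form, with H6-C6 and O9-H9 beside them. 1% of the way along the stretch of the path in which the bonds change, the electronic energy at B3LYP-D3(BJ)/def2-SVP in the gas phase lies 22.0 kcal/mol above the complex of the two partners; H6-C4 measures 1.85 Å (bond order 0.06), H9-N8 measures 1.60 Å (0.16), H6-C6 measures 1.10 Å (0.88), O9-H9 measures 1.00 Å (0.71).

Where does the transition state lie? 44% of the stretch of the path in which the bonds change lies before the transition state. Now the share of change at that saddle point. The blind forecast that the transition state would be central holds: the four forming and breaking bonds have made 54% of their change in bond order at the transition state, on average: by that measure (under 40% early, over 60% late) it is central; where it lies on the way, in per cent of the stretch, is another measure.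

How high does it stand? The calculation gives a 41.7 kcal/mol barrier at ωB97M-V/def2-TZVP//B3LYP-D3(BJ)/def2-SVP in the gas phase, in electronic energy, above the complex of the two partners. Beside it stands a 37.9 kcal/mol barrier at B3LYP-D3(BJ)/def2-SVP in the gas phase, in electronic energy, above the complex of the two partners. The blind forecast of 35.0 kcal/mol for the barrier in electronic energy above the complex of the two partners at B3LYP-D3(BJ)/def2-SVP in the gas phase proved 2.9 kcal/mol too low.

Do the bonds change together or one after the other? Along the path O9-H9 changes before H6-C6. Along the path H9-N8 changes before H6-C4. The pair O9-H9 and H6-C4 is the next to ask about. The blind forecast that O9-H9 would change before H6-C4 along the path stays open: the calculation does not settle it. As for the form of the path, the forecast that the path would run in one stage holds: along the path the bonds change in one stage.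

Beyond the saddle point the bonds to watch are H6-C6 and O9-H9, the two that break. 75% of the way along the stretch of the path in which the bonds change, the electronic energy at B3LYP-D3(BJ)/def2-SVP in the gas phase lies 25.2 kcal/mol above the complex of the two partners; H6-C4 measures 1.15 Å (bond order 0.78), H9-N8 measures 1.02 Å (0.82), H6-C6 measures 1.71 Å (0.12), O9-H9 measures 1.69 Å (0.08).

The point at 75% of that stretch is not the path's end: its energy stands 14.3 kcal/mol above the minimum at the product end of the path. The step carries a reaction energy of 10.9 kcal/mol at B3LYP-D3(BJ)/def2-SVP in the gas phase, in electronic energy, between the minima at the two ends of the path.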